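What becomes of this five-membered ring with its two neighbouring carbonyl groups, and how high is the barrier on the way?

Start with what the drawing shows: `Clc1cccc(-c2ccc([C:3]3=[CH:9][C:7](=[O:4])[C:5](=[O:6])[O:8]3)cc2)c1>>Clc1cccc(-c2ccc([C:3]([CH:9]=[C:7]=[O:4])=[O:8])cc2)c1.[C-:5]#[O+:6]`. C5 carries O6 as a carbonyl group and sits between the ring oxygen O8 and C7. C7 carries O4 as a second carbonyl group, and next to it stands C9, which bears a hydrogen. C3 is bonded to C9 and O8, and it carries the aryl group, a phenyl ring that bears a meta-chlorophenyl ring. Two bonds break, O8-C5 and C5-C7, and both sit on C5, which leaves with O6 as carbon monoxide. On the right of the arrow, O8-C3 rises to a double bond, C7-C9 rises to a double bond, C5-O6 rises to a triple bond and C9-C3 drops to a single bond.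

The step drawn here, read from left to right, is a loss of carbon monoxide from a furan-2,3-dione to an alpha-oxoketene.

Now, what could one foresee from the structures alone? The forecaster reasoned that the link between two carbonyl carbons would be the weak point of the ring. It expected the aryl group on C3 and the developing ketene to assist the cleavage of C5-C7. The forecaster thought that the ring oxygen would donate into the carbonyl at C5. O8-C5 should then resist stretching until C5-C7 was largely gone. The forecaster expected C5-C7 to change before O8-C5. The path should run in two stages, and O8-C5 would cleave in the second as carbon monoxide departed. The forecaster reasoned that disrupting the conjugated ring should cost electronic energy, so it judged that the transition state would be late. It also guessed a value for the barrier.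

Let us follow the path. For all numbers from here on, energies are given in electronic energy at B3LYP-D3(BJ)/def2-SVP in the gas phase, unless something else is named, and a barrier is counted from the minimum at the reactant end of the path. One more convention: by bond order is meant the Wiberg bond order in the IAO basis.

Where does the transition state lie? The transition state lies at 49% of the stretch of the path in which the bonds change.

Look at the two bonds on C5, O8-C5 and C5-C7. 50% into the stretch of the path in which the bonds change, the electronic energy at B3LYP-D3(BJ)/def2-SVP in the gas phase stands at 28.6 kcal/mol above the minimum at the reactant end of the path; O8-C5 is 2.08 Å long (bond order 0.24), C5-C7 is 2.10 Å long (0.34).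

Which of the two bonds moves first? The blind forecast that C5-C7 would change before O8-C5 along the path does not hold: along the path C5-C7 lags behind O8-C5. O8-C5 is half changed at 26% of the stretch of the path in which the bonds change, and C5-C7 is half changed at 43% of that stretch.

How many stages does the path have? The blind forecast that the path would run in two stages does not hold: the path has a single stage.

How far have the bond changes come at the transition state? The blind forecast that the transition state would be late holds: judged by how far the bond changes have come at the transition state, 68% on average (under 40% early, over 60% late), the transition state is late; the per cent of the stretch says where it lies on the way, which is another measure.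

How high is the barrier? The calculation gives a barrier of 28.1 kcal/mol in electronic energy above the minimum at the reactant end of the path at ωB97M-V/def2-TZVP//B3LYP-D3(BJ)/def2-SVP in the gas phase, and a barrier of 28.6 kcal/mol in electronic energy above the minimum at the reactant end of the path at B3LYP-D3(BJ)/def2-SVP in the gas phase. The blind forecast of 32.0 kcal/mol for the barrier in electronic energy above the minimum at the reactant end of the path at B3LYP-D3(BJ)/def2-SVP in the gas phase came out 3.4 kcal/mol too high.

Keep watching O8-C5 and C5-C7. 99% into the stretch of the path in which the bonds change, the electronic energy at B3LYP-D3(BJ)/def2-SVP in the gas phase stands at 23.6 kcal/mol above the minimum at the reactant end of the path; O8-C5 is 2.48 Å long (bond order 0.07), C5-C7 is 2.71 Å long (0.05). At 99% of that stretch the path is not yet at its end: the energy there lies 4.2 kcal/mol above the minimum at the product end of the path. The calculation finds a reaction energy in electronic energy between the minima at the two ends of the path at B3LYP-D3(BJ)/def2-SVP in the gas phase that comes to 19.4 kcal/mol. This step's reaction energy is better taken from ωB97M-V/def2-TZVP, which on the same geometries gives +12.4 kcal/mol.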